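Student: Which bonds have to change in `C[CH:9](N)[C:5](C)(N)[CH2:6][OH:4]>>C[CH:9](N)[CH2:6][C:5](C)(N)[OH:4]`, and what barrier does that step have?

Tutor: C9-C6 forms and C5-O4 forms, while C5-C9 breaks and C6-O4 breaks. This step is classed by the bonds that change in it: a carbon-carbon bond forms, a carbon-oxygen bond forms, a carbon-carbon bond breaks and a carbon-oxygen bond breaks; the other members are steps that start from one molecule, taken from two public data sets and computed anew, that share this pattern. The sorting looks at the changing bonds and at which of them share an atom, at nothing beyond in the molecule; the members hold up to 10 non-hydrogen atoms.

The reactant is an open-chain amino alcohol with two amino groups and no ring. Its main chain runs from a methyl group through C9, C5 and C6 to the hydroxyl oxygen O4. C9 carries that methyl group, an amino group and one hydrogen. C5 carries no hydrogen: besides C9 and C6 it bears a second methyl group and the second amino group. C6 is a methylene carbon, and O4 on it is the oxygen of a primary alcohol. At the saddle point the reacting atoms C9, C6, O4 and C5 form a ring of four atoms. The product is a chain in which C5 bears a hydroxyl group through O4, beside its methyl and amino groups, so one carbon holds both oxygen and nitrogen. The methylene carbon C6 now links C5 to C9.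

On geometries from B3LYP-D3(BJ)/def2-SVP throughout: electronic energies in the gas phase, with barriers from the minimum at the reactant end of the path. 92.5 kcal/mol at B3LYP-D3(BJ)/def2-SVP, 96.3 kcal/mol at ωB97M-V/def2-TZVP: this step's barrier moves by +3.8 kcal/mol between the two. For that change the class's median is +4.9 kcal/mol over 95 steps computed alike; eight of ten lie between +1.5 kcal/mol and +8.1 kcal/mol; this step lies inside that span. For a next step computed alike expect the barrier at ωB97M-V/def2-TZVP within 3.4 kcal/mol of its barrier at B3LYP-D3(BJ)/def2-SVP plus the class's median: in the class itself that held for eight of ten or more of the steps. Left as it stands, this step's 92.5 kcal/mol at B3LYP-D3(BJ)/def2-SVP lies 3.8 kcal/mol from its barrier at ωB97M-V/def2-TZVP; with the median added the sum reads 97.4 kcal/mol and misses by 1.1 kcal/mol: within the allowance. This step belongs to the 95 steps counted.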